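Study note, groups first, straight off the drawing `CN(C)C(=O)[C@@]1(C)C[C@@H:4]2[CH:7]=[CH:5][C@H:2]1[C:8](=O)[O:9]2>>O=[C:8]=[O:9].CN(C)C(=O)[C@@]1(C)C[CH:4]=[CH:7][CH:5]=[CH:2]1`: C2 carries one hydrogen, the carbonyl carbon C8 and the alkene carbon C5, and its remaining neighbour is the ring carbon bearing the methyl and the dimethylamide group. C4 carries one hydrogen, the ring oxygen O9 and the alkene carbon C7, and its remaining neighbour is a methylene carbon, which links back to that same substituted carbon. The step drawn here, read from left to right, is a retro-Diels-Alder loss of carbon dioxide from the bicyclic adduct of a 2-pyrone and an alkene. Left side: one bicyclic molecule with C2 and C4 at the bridgeheads, where C8 and O9 form an ester group inside the bridge and C8 holds the carbonyl oxygen. Right side: two molecules. One is carbon dioxide, built from C8, O9 and that carbonyl oxygen. The other is a cyclohexadiene, a six-membered carbon ring with two conjugated double bonds, whose saturated ring members are the methylene carbon and the carbon with the methyl and the dimethylamide group. C2-C8 breaks and C4-O9 breaks. C2-C5 rises to a double bond, and C7-C4 rises to a double bond, while C5-C7 drops to a single bond. O9-C8 rises to a double bond inside the carbon dioxide. No pair of atoms that stands apart in the reactant ends up bonded. C2 and C4, stereocentres on the left, are alkene carbons on the right, each with its one hydrogen. By reaction energy is meant the difference between the separate, relaxed molecules of the two sides; both levels are run on one set of geometries, from B3LYP-D3(BJ)/def2-SVP; all energies are electronic energies in the gas phase. The reaction energy of this step is -5.8 kcal/mol at B3LYP-D3(BJ)/def2-SVP, -4.8 kcal/mol at ωB97M-V/def2-TZVP; the shift is +1.0 kcal/mol. For this class (384 counted steps), the median shift is +1.5 kcal/mol, with eight of ten between +0.7 kcal/mol and +2.7 kcal/mol; this step, one of those counted, lies inside that span. Given a further step of the class, the reaction energy at ωB97M-V/def2-TZVP is estimated as the one at B3LYP-D3(BJ)/def2-SVP plus 1.5 kcal/mol, allowing 1.2 kcal/mol, that span's farthest reach from its median; the margin is on the shift between the two levels alone, not on how accurate either level is. This step by the rule: -5.8 kcal/mol plus 1.5 kcal/mol comes to -4.3 kcal/mol, against -4.8 kcal/mol at ωB97M-V/def2-TZVP; the two values lie 0.5 kcal/mol apart, inside the margin.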